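The bonds at stake can be read from the drawn reaction, `C/[CH:8]=[CH:2]/[CH2:4][SiH2:5]c1ccc([N+](=O)[O-])cc1>>C[C@H:8]([CH:2]=[CH2:4])[SiH2:5]c1ccc([N+](=O)[O-])cc1`: Si5-C8 has to form and Si5-C4 has to break. The silicon atom Si5 carries two hydrogens and the aryl ring with its nitro group, and this whole silyl unit leaves the methylene carbon C4 and ends on C8, the carbon that bears the methyl group. The chain of three carbons stays intact, with C2 in its middle. In the same step, C2-C8 drops to a single bond and C4-C2 rises to a double bond. In the product, C8 holds a hydrogen, the methyl group, silicon and C2, and C4 is a terminal methylene end.

The step drawn here, read from left to right, is a 1,3-silyl shift of an allylsilane.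

The structures leave the energies open. How high is the saddle point that joins the two sides? Where does the product side lie against the reactant? And by how much do those two numbers differ from one level of theory to the next?

The saddle point and the minima on both sides were optimised at B3LYP-D3(BJ)/def2-SVP in the gas phase, and every other level in this discussion is a single point on those geometries. For what comes, the level is B3LYP-D3(BJ)/def2-SVP in the gas phase and the energies are given in electronic energy, unless something else is named; a barrier is counted from the reactant at its lowest located minimum. For this step, the calculation gives a barrier in electronic energy above the reactant at its lowest located minimum at B3LYP-D3(BJ)/def2-SVP in the gas phase that comes to 48.8 kcal/mol. The comparison of the two end points comes out as a 4.1 kcal/mol reaction energy in electronic energy between the separate, relaxed molecules of the two sides at B3LYP-D3(BJ)/def2-SVP in the gas phase.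

Two further levels remain, each applied to the structures already in hand. Begin with the level whose name differs from the geometry's own in both the functional and the basis set. This single point yields a barrier in electronic energy above the reactant at its lowest located minimum at B3LYP/6-31G(d)//B3LYP-D3(BJ)/def2-SVP in the gas phase that comes to 48.4 kcal/mol. Its counterpart for the two sides of the step is a 4.7 kcal/mol reaction energy in electronic energy between the separate, relaxed molecules of the two sides at B3LYP/6-31G(d)//B3LYP-D3(BJ)/def2-SVP in the gas phase. Set against B3LYP-D3(BJ)/def2-SVP, B3LYP/6-31G(d)//B3LYP-D3(BJ)/def2-SVP moves the barrier, counted from the reactant at its lowest located minimum, by 0.3 kcal/mol, which counts as about the same, both in electronic energy in the gas phase.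

The remaining level keeps the functional of the geometry's own level and changes the basis set alone. Energies taken there give a barrier in electronic energy above the reactant at its lowest located minimum at B3LYP-D3(BJ)/def2-TZVP//B3LYP-D3(BJ)/def2-SVP in the gas phase that comes to 47.5 kcal/mol. For the two sides of the step, the corresponding entry is a 3.8 kcal/mol reaction energy in electronic energy between the separate, relaxed molecules of the two sides at B3LYP-D3(BJ)/def2-TZVP//B3LYP-D3(BJ)/def2-SVP in the gas phase. Set against B3LYP-D3(BJ)/def2-SVP, B3LYP-D3(BJ)/def2-TZVP//B3LYP-D3(BJ)/def2-SVP lowers the barrier, counted from the reactant at its lowest located minimum, by 1.3 kcal/mol, both in electronic energy in the gas phase.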